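`O=C(Cc1cnc[nH]1)[N:5]1[C@H:2]([C:1](=O)Nc2ccc(Oc3ccc(F)cc3)cc2)[CH2:6][N:4]([CH2:7]c2ccccc2)[CH2:3][CH2:8]1`

Every bond stays in place across this step, and C2 keeps its configuration, the molecule at both ends being the one drawn here: `O=C(Cc1cnc[nH]1)[N:5]1[C@H:2]([C:1](=O)Nc2ccc(Oc3ccc(F)cc3)cc2)[CH2:6][N:4]([CH2:7]c2ccccc2)[CH2:3][CH2:8]1`. The benzyl group stays on N4, through its methylene C7. The acyl group stays on N5, its carbonyl carbon joined to a methylene that leads to the imidazole ring. The amide stays on C2, through its carbonyl carbon C1, and its nitrogen carries a phenylene ring, then an ether oxygen, then a fluorophenyl ring at the far end of the chain.

The motion is a piperazine ring passing out of its chair. The ring runs C2-C6-N4-C3-C8-N5 and closes through the bond from N5 back to C2, with the ring nitrogens facing each other across it. The origin of coordinates and energies is OrbMol v2 (a neural network potential). C2 is the only ring carbon with a substituent, and it stands beside N5, which places the long amide arm next to the acyl group.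

The drawing leaves several things open. Where do the amide arm and the benzyl group stand at the start? C1 on C2 is equatorial and C7 on N4 is equatorial in the starting chair. What shapes does the ring take at the ends of the step? A chair stands at the start and a twist-boat at the end.

The ring nitrogens differ in kind: N4 is an amine nitrogen with three carbon neighbours, and N5 is an amide nitrogen. What does each do along the path? The angle sum at N4 is about 335° in the chair, 346° at the transition state and about 340° in the twist-boat. The sum of the three bond angles at N5 moves from about 350° through 352° at the transition state to about 355°.

The potential stands in for ωB97M-V with def2-TZVPD. That leaves the question of what the step costs in each direction.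

Gas-phase electronic energy is meant, measured from the first minimum, save where noted. The path from the chair to the saddle point crosses a barrier of 10.3 kcal/mol in electronic energy. A single starting conformer lies behind the barrier. The second minimum sits 4.9 kcal/mol above the first in electronic energy. The twist-boat sits behind a barrier of 5.4 kcal/mol in electronic energy for the way back. The saddle point stands at 10.6 kcal/mol as the free energy of activation at 298 K (low modes after Grimme). In free energy at 298 K the end lies at 4.3 kcal/mol against the start.

This is the first leg of a ring inversion; the way on to the other chair was not computed.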